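The forecaster thought of a four-centre fragmentation on seeing `[H]/N=[C:4](C)\[N:8]=[C:5](\C(=C)C)[C:1]#C>>C=C(C)[C:5]#[N:8].[H]/N=[C:4](/C)[C:1]#C`. It pictured the alkynyl group walking from C5 to C4 while N8 and C5 collapse into a nitrile.

What do the structures themselves show? In the reactant, C5 carries the isopropenyl group, the alkynyl carbon C1 and N8. C4 carries a methyl group and the imine nitrogen, and N8 links it to C5. Two bonds break, C1-C5 and C4-N8, and one forms, C4-C1. The drawn C5-N8 double bond ends as the triple bond of the nitrile. At the transition state the reacting atoms C4, N8, C5 and C1 form a ring of four atoms.

How high should the climb be? The forecaster judged a carbon-to-carbon transfer through a four-membered ring to be intrinsically costly. It reasoned that two sigma bonds would be traded with little help from lone pairs or charge separation. The in-plane pi orbital of the alkyne should bridge C5 and C4 at once, and that should soften the barrier. The forecaster reasoned that N8 already carries a double bond to C5. It thought the growing triple bond would cost no reorganisation beyond shortening. The isopropenyl group should keep the emerging nitrile conjugated, and the imine on C4 should stay conjugated with the incoming alkynyl group.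

Where should the saddle point sit, and how stretched should its bonds be? The forecaster expected both products to lie below the reactant. It concluded that the transition state should be central. It expected C1-C5 to be clearly stretched. C4-N8 should be stretched less than C1-C5 because the forming C4-C1 bond should arrive from the same side.

Now the calculation. The level is ωB97M-V/def2-TZVP//B3LYP-D3(BJ)/def2-SVP in the gas phase and the energies are given in electronic energy, unless something else is named; a barrier is counted from the minimum at the reactant end of the path.

How high is the climb? The computed path has a barrier of 97.3 kcal/mol in electronic energy above the minimum at the reactant end of the path at ωB97M-V/def2-TZVP//B3LYP-D3(BJ)/def2-SVP in the gas phase. The blind forecast of 38.0 kcal/mol for the barrier in electronic energy above the minimum at the reactant end of the path at ωB97M-V/def2-TZVP//B3LYP-D3(BJ)/def2-SVP in the gas phase lies 59.3 kcal/mol under the calculated value. The balance of the whole step comes out as a reaction energy of 6.8 kcal/mol in electronic energy between the minima at the two ends of the path at ωB97M-V/def2-TZVP//B3LYP-D3(BJ)/def2-SVP in the gas phase. At this level and between these minima, the guess that the products would lie below the reactant does not hold.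

What does the saddle point look like? It carries a single imaginary frequency of 1146i cm-1. The bond that the alkynyl carbon leaves appears with a C1-C5 distance of 1.45 Å at the reactant end of the path and a C1-C5 distance of 1.61 Å at the transition state. The forecast of 2.05 Å for C1-C5 is 0.44 Å longer than the calculated value. The bond to nitrogen comes next, with a C4-N8 distance of 1.40 Å at the reactant end of the path and a C4-N8 distance of 2.02 Å at the transition state. The forecast of 1.85 Å for C4-N8 is 0.17 Å shorter than the calculated value. The guess that C4-N8 would be stretched less than C1-C5 does not hold. The new bond appears with a C4-C1 distance of 1.81 Å and a C4-C1 distance of 1.45 Å at the product end of the path. C1-C5 at the transition state, 1.61 Å, is shorter than C4-C1, 1.81 Å. In the motion across the saddle, of the stretching of the three forming and breaking bonds in the imaginary mode, C4-C1 makes up 54%.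

What happens to the electrons of the ring? Charges are IAO charges and bond orders are Wiberg bond orders in the IAO basis, at B3LYP-D3(BJ)/def2-SVP. The nitrogen atom appears as N8 with a charge of -0.27 e at the reactant end of the path and N8 with a charge of -0.41 e at the transition state. The carbon that receives the alkynyl group appears as C4 with a charge of 0.28 e at the reactant end of the path and C4 with a charge of 0.32 e at the transition state.

How far has each bond come at the saddle point? The optimised structure carries a bond order of 0.50 for C4-C1, a bond order of 0.76 for C1-C5 and a bond order of 0.36 for C4-N8. The bond of the nascent nitrile stands with a bond order of 2.03 for C5-N8. C4-C1 has made 47% of its change in bond order; C1-C5 has made 29% of its change in bond order; C4-N8 has made 66% of its change in bond order. C4-N8 is further along than C1-C5 at the transition state, and along the path C1-C5 lags behind C4-N8. Along the path the bonds change in one stage. On average the three forming and breaking bonds stand at 47% of their change in bond order at the transition state. The blind forecast that the transition state would be central holds: the saddle point is central.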